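Start with what sits around the reacting carbons. The diene `[CH2:3]=[CH:4][CH:9]=[CH2:7]` is bare: C3 and C7 are its methylene ends, C4 and C9 the inner carbons. In the quinone `O=C1C=CC(=O)[C:6](Cl)=[CH:5]1` the reacting double bond is C6-C5. C6 bears the chlorine, C5 bears a hydrogen, and each of them is attached to one of the ring carbonyl groups. In the product `O=C1C=CC(=O)[C@:6]2(Cl)[CH2:3][CH:4]=[CH:9][CH2:7][C@H:5]12` a new six-membered carbocycle is fused to the quinone ring. C3-C6 forms and C7-C5 forms. C4-C9 rises to a double bond. C3-C4 drops to a single bond, C9-C7 drops to a single bond, and C6-C5 drops to a single bond. At the saddle point the reacting atoms make a ring of six, in the endo arrangement.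

The forecaster reasoned that two carbonyl groups conjugated with the reacting double bond should pull the barrier below that of a plain alkene. It thought the chlorine would help a little electronically, but that it would also resist the approach at C6. The forecaster assumed that the diene would pay a price for taking up its cisoid shape. For the reaction energy, the forecaster argued that trading two pi bonds for two sigma bonds should release energy, but that the quinone's lost conjugation would trim the gain.

A convention comes before any energy: barriers are counted from the separated molecules; unless something else is named they are given in electronic energy, in the gas phase, at ωB97M-V/def2-TZVP//B3LYP-D3(BJ)/def2-SVP. For this endo saddle point the calculation finds a barrier in electronic energy above the separated molecules at ωB97M-V/def2-TZVP//B3LYP-D3(BJ)/def2-SVP in the gas phase that comes to 14.3 kcal/mol. On the height of the climb, the blind forecast of 16.0 kcal/mol for the barrier in electronic energy above the separated molecules at ωB97M-V/def2-TZVP//B3LYP-D3(BJ)/def2-SVP in the gas phase was 1.7 kcal/mol too high, which counts as a hit. The overall change is a -46.0 kcal/mol reaction energy in electronic energy between the separate, relaxed molecules of the two sides at ωB97M-V/def2-TZVP//B3LYP-D3(BJ)/def2-SVP in the gas phase. The blind forecast of -31.0 kcal/mol for the reaction energy in electronic energy between the separate, relaxed molecules of the two sides at ωB97M-V/def2-TZVP//B3LYP-D3(BJ)/def2-SVP in the gas phase was 15.0 kcal/mol too high.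

Where does the count start? Diene and quinone can meet in a complex, and from that zero the same saddle point has a barrier in electronic energy above the complex of the two partners at ωB97M-V/def2-TZVP//B3LYP-D3(BJ)/def2-SVP in the gas phase that comes to 17.3 kcal/mol.

Next, the method, with the structures kept as they are: on the geometries optimised at B3LYP-D3(BJ)/def2-SVP, the saddle point's and those of the minima on both sides, the barrier in electronic energy above the separated molecules in the gas phase comes to 7.7 kcal/mol at B3LYP-D3(BJ)/def2-SVP, 11.8 kcal/mol at B3LYP-D3(BJ)/def2-TZVP, 5.2 kcal/mol at PBE0-D3(BJ)/def2-SVP, 8.6 kcal/mol at PBE0-D3(BJ)/def2-TZVP and 14.3 kcal/mol at ωB97M-V/def2-TZVP. For the basis alone, going from B3LYP-D3(BJ)/def2-SVP to B3LYP-D3(BJ)/def2-TZVP//B3LYP-D3(BJ)/def2-SVP, in electronic energy in the gas phase, raises the barrier, counted from the separated molecules, by 4.1 kcal/mol. For the functional alone, going from B3LYP-D3(BJ)/def2-SVP to PBE0-D3(BJ)/def2-SVP//B3LYP-D3(BJ)/def2-SVP, in electronic energy in the gas phase, lowers the barrier, counted from the separated molecules, by 2.5 kcal/mol.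

The surroundings come at the end. In the polar medium, going from the gas phase to the SMD (solvation model based on density) continuum model of acetonitrile at B3LYP-D3(BJ)/def2-SVP, in electronic energy, lowers the barrier, counted from the separated molecules, by 1.1 kcal/mol. For the other solvent, going from the gas phase to the SMD (solvation model based on density) continuum model of toluene at B3LYP-D3(BJ)/def2-SVP, in electronic energy, moves the barrier, counted from the separated molecules, by 0.0 kcal/mol, which counts as about the same.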